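The question: following the step `c1csc([C:4]#[N+:7][O-:8])c1.C[C:9](CO)=[CH2:2]>>C[C@@:9]1(CO)[O:8][N:7]=[C:4](c2cccs2)[CH2:2]1` from its reactant end to its product end, how high is the barrier, where does the transition state lie, and how far have the forming bonds come there?

The answer starts from the drawn structures. In `[O-:8][N+:7]#[C:4]c1cccs1`, C4 carries a thiophene ring, attached through a ring carbon next to the sulfur, and is triple-bonded to N7. N7 bears a positive formal charge, and O8, bonded to N7, bears a negative one. In `[CH2:2]=[C:9](C)CO`, C9 carries a methyl group and a hydroxymethyl group and holds no hydrogen. C2 is a methylene end with two hydrogens, double-bonded to C9.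

The product as drawn is `C[C@:9]1(CO)[CH2:2][C:4](c2cccs2)=[N:7][O:8]1`. Here C4 is bonded to C2 and O8 is bonded to C9, so two bonds form: C4-C2 and O8-C9. The atoms C9, O8, N7, C4 and C2 make up a five-membered ring. C2-C9 drops to a single bond, and C4-N7 drops to a double bond. The thiophene ring stands on C4, the methyl and hydroxymethyl groups both stand on C9, and C2 is the ring methylene between C4 and C9.

As drawn, from left to right, this step is a 1,3-dipolar cycloaddition of a nitrile oxide to an alkene.

Two conventions apply from here on. The setting, unless another is named: electronic energy, B3LYP-D3(BJ)/def2-SVP, the gas phase, with a barrier measured from the complex of the two partners. The bond orders are of Wiberg's kind, in the IAO basis.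

The atoms to watch are C4 and C2, and O8 and C9. 1% of the way along the stretch of the path in which the bonds change, the electronic energy at B3LYP-D3(BJ)/def2-SVP in the gas phase lies 8.6 kcal/mol above the complex of the two partners; C4-C2 measures 2.54 Å (bond order 0.06), O8-C9 measures 2.75 Å (0.04).

Where does the transition state lie? The transition state is reached at 27% of the stretch of the path in which the bonds change.

How high is the barrier? The calculation gives a 13.2 kcal/mol barrier at B3LYP-D3(BJ)/def2-SVP in the gas phase, in electronic energy, above the complex of the two partners. Beside it stands a 16.4 kcal/mol barrier at ωB97M-V/def2-TZVP//B3LYP-D3(BJ)/def2-SVP in the gas phase, in electronic energy, above the complex of the two partners.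

How far have the two forming bonds come at the transition state? At the transition state the two forming bonds stand, on average, at 24% of their change in bond order; under 40% counts as early and over 60% as late, so it is early; the per cent of the stretch measures something else, the place on the way. The path has a single stage.

Turn once more to C4-C2 and O8-C9, the two new bonds of the ring. 98% of the way along the stretch of the path in which the bonds change, the electronic energy at B3LYP-D3(BJ)/def2-SVP in the gas phase lies 32.9 kcal/mol below the complex of the two partners; C4-C2 measures 1.54 Å (bond order 0.97), O8-C9 measures 1.64 Å (0.79). The path goes on beyond the point at 98% of that stretch: the energy there is still 6.9 kcal/mol above the minimum at the product end of the path. The step has a reaction energy of -39.8 kcal/mol at B3LYP-D3(BJ)/def2-SVP in the gas phase, in electronic energy, between the minima at the two ends of the path. For steps of this kind the more reliable ωB97M-V/def2-TZVP puts the reaction energy about 10 kcal/mol lower than B3LYP-D3(BJ)/def2-SVP does, which would make it about -50 kcal/mol for this step.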